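Let us put the step on the board and read it from the left: `C[C@@H:4]1[CH2:8][C:3](c2ccccc2F)=[N:6]1>>C/[CH:4]=[N:6]/[C:3](c1ccccc1F)=[CH2:8]`. C8-C4 breaks. C3-N6 drops to a single bond, while C8-C3 and N6-C4 each rise to a double bond. The drawn reactant has a ring of four atoms: C3, N6, C4 and C8. C3 carries the fluorophenyl group, C4 carries the methyl group, and C8 is the methylene carbon between them. On the right we have an open chain, and C8 has become a methylene end. The step drawn here, read from left to right, is a four-electron ring opening of a 1-azetine.

We have a saddle point and the minima on both sides, all optimised at B3LYP-D3(BJ)/def2-SVP, and every other level we take up today is a single point on those geometries. Two questions go on the board. How high is the barrier at each level, and how much does each level shift it? What is the reaction energy at each of them? For our bookkeeping, barriers are counted from the reactant at its lowest located minimum; unless something else is named they are given in electronic energy, in the gas phase, at B3LYP-D3(BJ)/def2-SVP.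

We begin with the level of the optimisation, where the calculation gives a 32.9 kcal/mol barrier in electronic energy above the reactant at its lowest located minimum at B3LYP-D3(BJ)/def2-SVP in the gas phase. Across the two sides of the step we write down a reaction energy in electronic energy between the separate, relaxed molecules of the two sides at B3LYP-D3(BJ)/def2-SVP in the gas phase that comes to -3.8 kcal/mol.

Next we keep the basis set and take B3LYP/def2-SVP. Our second entry is a 33.1 kcal/mol barrier in electronic energy above the reactant at its lowest located minimum at B3LYP/def2-SVP//B3LYP-D3(BJ)/def2-SVP in the gas phase. Beside it goes a reaction energy in electronic energy between the separate, relaxed molecules of the two sides at B3LYP/def2-SVP//B3LYP-D3(BJ)/def2-SVP in the gas phase that comes to -3.3 kcal/mol. Set against B3LYP-D3(BJ)/def2-SVP, B3LYP/def2-SVP//B3LYP-D3(BJ)/def2-SVP moves the barrier, counted from the reactant at its lowest located minimum, by 0.3 kcal/mol, which counts as about the same, both in electronic energy in the gas phase.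

Now we change the basis set and take B3LYP/6-31G(d). Here the board receives a 33.9 kcal/mol barrier in electronic energy above the reactant at its lowest located minimum at B3LYP/6-31G(d)//B3LYP-D3(BJ)/def2-SVP in the gas phase. For the two sides we note a reaction energy in electronic energy between the separate, relaxed molecules of the two sides at B3LYP/6-31G(d)//B3LYP-D3(BJ)/def2-SVP in the gas phase that comes to -2.0 kcal/mol. Set against B3LYP-D3(BJ)/def2-SVP, B3LYP/6-31G(d)//B3LYP-D3(BJ)/def2-SVP raises the barrier, counted from the reactant at its lowest located minimum, by 1.1 kcal/mol, both in electronic energy in the gas phase.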